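Hydrogens alone sit on the reacting carbons of `[CH:3]#[N+:5][S-:7].[CH2:2]=[O:4]>>[CH:3]1=[N:5][S:7][O:4][CH2:2]1`: one on C3, two on C2. The step drawn here, read from left to right, is a 1,3-dipolar cycloaddition of a nitrile sulfide to a carbonyl group. This way round is one of two ways in which these two partners could add; calculation alone does not settle which way such partners take in an experiment. The nitrile sulfide here is the parent one, a chain of three heavy atoms: C3 carries its hydrogen and a triple bond to N5, N5 carries the formal positive charge, and S7, bonded to N5, carries the formal negative charge. The carbonyl partner is formaldehyde, with C2 double-bonded to O4. Two bonds form: C3-C2 joins the two carbons, and S7-O4 joins sulfur to the carbonyl oxygen. C3-N5, triple as drawn on the left, is a double bond on the right, and C2-O4 drops to a single bond. The product is a neutral five-membered ring, with C2 as a methylene group between C3 and O4. Barriers are told in electronic energy, at B3LYP-D3(BJ)/def2-SVP; every barrier is taken from the separated molecules; the geometries are those optimised in the gas phase, and a solvent model enters by single-point energies on them. For this step the calculation gives a barrier of 9.6 kcal/mol in the gas phase and of 11.0 kcal/mol in a conductor-like polarizable continuum model of toluene; the shift with the change of medium is +1.4 kcal/mol. With 52 steps of this class counted, the barrier shifts by a median of +1.9 kcal/mol, in eight of ten steps by +1.2 kcal/mol to +2.7 kcal/mol; this step is not one of the counted; it lies within that span; such counts kept out most steps for which a remark of their own is given, as one is above. Should a further step of the class come up, to get the barrier in the conductor-like model of toluene, add 1.9 kcal/mol to the one in the gas phase; the margin that goes with the estimate is 0.8 kcal/mol (so far does the span reach from its median); what the margin covers is the shift's spread among the counted steps, not a model's error. On the present step 9.6 kcal/mol plus 1.9 kcal/mol comes out at 11.5 kcal/mol; the calculation in the conductor-like model of toluene gives 11.0 kcal/mol, a distance of 0.5 kcal/mol, inside the margin; the barrier in the gas phase, left as it is, lies 1.4 kcal/mol from the value computed in the conductor-like model of toluene.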